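`COC[C@H:3]1[CH:4]=[CH:2][CH2:7][S:8]1(=O)=O`

A: Two bonds have to break: C3-S8 and C7-S8. Both hold the sulfur of the sulfone group in the five-membered ring of `COC[C@H:3]1[CH:4]=[CH:2][CH2:7][S:8]1(=O)=O`.
B: And the carbon chain that is left?
A: C3-C4 rises to a double bond, and C2-C7 rises to a double bond. C4-C2 drops to a single bond. The products are `[CH2:7]=[CH:2]/[CH:4]=[CH:3]\COC` and `O=S=O`.
B: C3 carries the methoxymethyl group, while C7 is a plain methylene end. There is one reactant molecule and one saddle point. How high is the barrier, and from which zero do you count it?
A: A convention is needed before any value: energies are given in electronic energy at ωB97M-V/def2-TZVP//B3LYP-D3(BJ)/def2-SVP in the gas phase, unless something else is named, and a barrier is counted from the reactant at its lowest located minimum.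
B: Go on, then.
A: For this ring opening the calculation finds a barrier of 39.3 kcal/mol in electronic energy above the reactant at its lowest located minimum at ωB97M-V/def2-TZVP//B3LYP-D3(BJ)/def2-SVP in the gas phase.
B: Does the path from the saddle point run back to that very minimum?
A: The reactant end of the path is a starting point of its own, and counting from it yields a barrier of 37.0 kcal/mol in electronic energy above the minimum at the reactant end of the path at ωB97M-V/def2-TZVP//B3LYP-D3(BJ)/def2-SVP in the gas phase.
B: So the same saddle point already has two values. What do other levels make of the same geometries?
A: Side by side: with the saddle point and the minima on both sides kept as optimised at B3LYP-D3(BJ)/def2-SVP, the barrier in electronic energy above the reactant at its lowest located minimum in the gas phase comes to 23.6 kcal/mol at B3LYP-D3(BJ)/def2-SVP, 26.3 kcal/mol at B3LYP-D3(BJ)/6-31G(d), 29.0 kcal/mol at B3LYP-D3(BJ)/def2-TZVP, 35.0 kcal/mol at M06-2X/6-31G(d) and 39.3 kcal/mol at ωB97M-V/def2-TZVP.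
B: How do these stand as shifts against the level of the geometry itself?
A: Keeping the functional and changing the basis, set against B3LYP-D3(BJ)/def2-SVP, B3LYP-D3(BJ)/6-31G(d)//B3LYP-D3(BJ)/def2-SVP raises the barrier, counted from the reactant at its lowest located minimum, by 2.7 kcal/mol, both in electronic energy in the gas phase.
B: And the triple-zeta basis?
A: There, set against B3LYP-D3(BJ)/def2-SVP, B3LYP-D3(BJ)/def2-TZVP//B3LYP-D3(BJ)/def2-SVP raises the barrier, counted from the reactant at its lowest located minimum, by 5.4 kcal/mol, both in electronic energy in the gas phase.
B: What about the other functional?
A: In that case, set against B3LYP-D3(BJ)/def2-SVP, M06-2X/6-31G(d)//B3LYP-D3(BJ)/def2-SVP raises the barrier, counted from the reactant at its lowest located minimum, by 11.4 kcal/mol, both in electronic energy in the gas phase.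
B: What does a continuum around the molecule do to the barrier?
A: To begin, going from the gas phase to a conductor-like polarizable continuum model of toluene at B3LYP-D3(BJ)/def2-SVP, in electronic energy, moves the barrier, counted from the reactant at its lowest located minimum, by 0.7 kcal/mol, which counts as about the same.
B: And the second model of the same solvent?
A: With that one, going from the gas phase to the SMD (solvation model based on density) continuum model of toluene at B3LYP-D3(BJ)/def2-SVP, in electronic energy, moves the barrier, counted from the reactant at its lowest located minimum, by 0.4 kcal/mol, which counts as about the same.
B: Is there a further solvent to ask about?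
A: There is one, and going from the gas phase to the SMD (solvation model based on density) continuum model of acetonitrile at B3LYP-D3(BJ)/def2-SVP, in electronic energy, moves the barrier, counted from the reactant at its lowest located minimum, by 0.9 kcal/mol, which counts as about the same.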